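Let us put the step on the board and take our time with it: `NCC[C@@H:7]1COc2ccc(C(N)=O)c[c:6]21.O=C1c2ccccc2C(=O)[N:3]1[O:2]>>NCC[C:7]1COc2ccc(C(N)=O)c[c:6]21.O=C1c2ccccc2C(=O)[N:3]1[OH:2]`. We look at the neighbours of the reacting atoms. C7 carries H7, the chain that ends in the primary amine, a ring carbon and the aromatic carbon C6. The substrate holds a five-membered ring with one oxygen, fused to a benzene ring that also carries the carboxamide group. On the phthalimide oxyl, O2 sits on N3, and N3 stands between two carbonyl groups. This is a hydrogen atom transfer to the phthalimide N-oxyl radical. As drawn, H7-O2 forms and C7-H7 breaks.

What can we say before any calculation? The forecaster saw the drawings, the bonds that change, the method and what was asked, and no number. From the structures one would expect the radical left on C7 to be benzylic and tertiary. It should draw stabilisation from the ring through C6 and from its alkyl substituents. The forecaster reasoned that the new oxygen-hydrogen bond should be slightly stronger than this weakened benzylic bond. The step should then be mildly exothermic or near thermoneutral. The forecaster argued that the electrophilic oxyl would pull electron density from the carbon next to the arene, which would help. The forecaster reasoned that contact between the amine or amide and the imide would be partly lost at the transition state, which would add to the barrier. The forecaster judged the barrier from these points and from the cost of moving a light atom between heavy atoms. A transfer of this kind should have a close to symmetric transition state, with H7 about equally shared between C7 and O2. The forecaster reasoned that carbon-hydrogen bonds would stretch further than oxygen-hydrogen bonds at a comparable bond order, so C7-H7 should be the longer of the two.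

Now we draw the pictures side by side. On the reactant side we read a C7-H7 distance of 1.09 Å at the start of the path, and on the product side we read an H7-O2 distance of 0.98 Å at the product end. The saddle point shows lengths of 1.32 Å for H7-O2 and 1.26 Å for C7-H7. The guess of 1.21 Å for H7-O2 ended up 0.11 Å too short. For the breaking bond, the forecast of 1.29 Å for C7-H7 turned out 0.03 Å too long.

Two neighbouring bonds belong on the board as well. Beside C7 we have a C7-C6 distance of 1.51 Å at the reactant end of the path, a C7-C6 distance of 1.46 Å in the transition structure and a C7-C6 distance of 1.40 Å at the path's product end. At O2 we have N3-O2 measuring 1.25 Å at the start of the path, an N3-O2 distance of 1.32 Å at the saddle and an N3-O2 distance of 1.36 Å at the product end of the path.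

How high is the climb? The zero is the partners' complex, with gas-phase electronic energy. Energies and structures were obtained with OrbMol v2 (a neural network potential). The potential was built to copy ωB97M-V/def2-TZVPD. A small network trained on similar steps at the potential's target DFT level corrected the electronic energies. The step carries a 19.6 kcal/mol barrier. The blind guess of 12.0 kcal/mol for the barrier came out 7.6 kcal/mol too low. The start is one located arrangement of the partners, in one conformer, which need not be the lowest.

And where do we finish? The step closes with an energy change of -3.7 kcal/mol between the two end minima, where the products remain together as one complex. Zero-point energy is missing from the electronic energies, and a hydrogen moves in this step. A hydrogen bond that is not drawn joins a hydrogen on nitrogen that stays on its atom to a carbonyl oxygen (two bonds from N3) at the end.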